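Look at the two carbons that lose a bond in `COC1=[CH:7][C@@H:6]2[N:10]=[N:4][C@@:3]1(C(C)(C)C)[N:8]=[N:5]2>>COc1[c:3](C(C)(C)C)[n:4][n:10][cH:6][cH:7]1.[N:5]#[N:8]`: C3 carries a tert-butyl group, the ring carbon next to it carries a methoxy group, and C6 carries a hydrogen. The step drawn here, read from left to right, is a retro-Diels-Alder loss of dinitrogen from the bicyclic adduct of an azine and an alkyne.

What is the molecule on the left, `COC1=[CH:7][C@H:6]2[N:5]=[N:8][C@:3]1(C(C)(C)C)[N:4]=[N:10]2`? You have two bridgeheads, C3 and C6, and three bridges of two atoms run between them: the double-bonded pair N4 and N10, the double-bonded pair N8 and N5, and the double-bonded pair of C7 and the methoxy-bearing carbon. Which bonds are gone on the right? C3-N8 breaks and N5-C6 breaks. Which bonds are new? None of them joins two atoms that were apart on the left. What becomes of the pair N8 and N5? It is now a molecule of its own, dinitrogen, `[N:5]#[N:8]`, and N8-N5, double on the left, is a triple bond there. And the other molecule on the right, `COc1[cH:7][cH:6][n:10][n:4][c:3]1C(C)(C)C`? It is a pyridazine, with one six-membered ring made of C3, N4, N10, C6, C7 and the methoxy-bearing carbon. In that ring C3-N4, C6-N10 and C6-C7, each drawn single on the left, gain double-bond character, and N10-N4, drawn double on the left, gives up part of its double-bond character.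

For both reaction energies the reactant side's energy is taken off the product side's: a difference between the separate, relaxed molecules of the two sides; in this class one molecule becomes two; the level is B3LYP-D3(BJ)/def2-SVP in the gas phase, for geometries and harmonic frequencies too; free energies are for ideal gases at 298.15 K, each species at 1 atm; the entropy term of a correction is minus that temperature times the change of entropy, so a loss of entropy gives it a plus sign. The electronic reaction energy of this step, -60.0 kcal/mol, becomes -73.4 kcal/mol in free energy: the correction amounts to -13.4 kcal/mol. The entropy term, taken alone, is -12.6 kcal/mol: parting one molecule into two turns vibration into translation and rotation; the rest of the correction, -0.8 kcal/mol, is zero-point energy and thermal enthalpy. Leaving the class aside and counting all 8,900 computed steps in which one molecule becomes two, none larger than 27 non-hydrogen atoms, the corrections centre on a median of -15.2 kcal/mol, with four in five between -17.1 kcal/mol and -13.4 kcal/mol; for a step whose class is not counted, that gives the rule by the count of molecules: electronic reaction energy less 15.2 kcal/mol, margin 1.9 kcal/mol. The margin is too narrow for some kinds of splitting, though, which take off about 18 kcal/mol. The 54 steps counted for this class have their median correction at -13.4 kcal/mol, and four in five of the corrections lie between -14.3 kcal/mol and -13.1 kcal/mol; the step told here stands inside that range. For a further step of the class: take 13.4 kcal/mol off its electronic reaction energy to obtain the one in free energy; margin 0.9 kcal/mol, that range's farthest reach from its median, which covers at least four in five of the counted steps; the two margins come from how far the corrections scatter; the error of the level itself is in neither. On this step, by the count of molecules alone, -60.0 kcal/mol less 15.2 kcal/mol gives -75.2 kcal/mol, which lies 1.8 kcal/mol from the computed -73.4 kcal/mol: inside the count's margin of 1.9 kcal/mol. With the class's median, -60.0 kcal/mol less 13.4 kcal/mol, the estimate for this step, -73.4 kcal/mol, meets the computed value to the tenth; the nearer estimate is the class's.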